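`C[C:1]1=[CH:7][CH2:3][S:4](=O)(=O)[CH2:5][CH:9]=[C:10]1c1ccco1>>C/[C:1]([CH:7]=[CH2:3])=[C:10](\c1ccco1)[CH:9]=[CH2:5].O=[S:4]=O`

`C[C:1]1=[CH:7][CH2:3][S:4](=O)(=O)[CH2:5][CH:9]=[C:10]1c1ccc(F)cc1>>C/[C:1]([CH:7]=[CH2:3])=[C:10](\c1ccc(F)cc1)[CH:9]=[CH2:5].O=[S:4]=O`

The two reactions drawn here belong to one class: read from left to right, each is a cheletropic loss of sulfur dioxide from a 2,7-dihydrothiepine 1,1-dioxide to a hexa-1,3,5-triene whose middle double bond is cis along the chain.

One thing differs between the two structures: the group on C10, a 2-furyl ring in the 2-furyl member and a 4-fluorophenyl ring in the 4-fluorophenyl member. The 2-furyl group is a five-membered ring with one oxygen, attached through the carbon next to that oxygen; the 4-fluorophenyl group is a six-membered carbon ring with fluorine opposite the point of attachment. Everything else is shared. Each reactant is a seven-membered ring with one sulfur atom that carries two doubly bonded oxygens. Going round from S4: methylene C3, then C7, C1 with its methyl group, C10, C9, methylene C5, and back to S4. The ring's two carbon-carbon double bonds are C7-C1 and C10-C9.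

In both members two bonds break, C3-S4 and C5-S4, and no new bond forms between atoms that start unbonded. C3-C7, C9-C5 and C1-C10 each rise to a double bond. C7-C1 and C10-C9 each drop to a single bond. C10 is an end of neither breaking bond: it stands two bonds from C5, with C9 between them, and both of its ring bonds change. The products are sulfur dioxide, holding S4, and an open chain of six carbons running from C3 to C5, with the methyl group on C1 and the varied group on C10.

The two barriers have the same kind of zero: the reactant at its lowest located minimum; a gap is called only where it is larger than 1.0 kcal/mol; all barriers here are electronic energies from one level, B3LYP-D3(BJ)/def2-SVP; the energies in both media rest on the geometries optimised in the gas phase.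

The barriers in the gas phase are 21.7 kcal/mol for the 2-furyl member and 22.9 kcal/mol for the 4-fluorophenyl member, a gap of 1.2 kcal/mol with the 2-furyl member as the lower.

The 2-furyl member comes to a barrier of 22.3 kcal/mol in a conductor-like polarizable continuum model of toluene, the 4-fluorophenyl member to one of 23.7 kcal/mol: the 2-furyl member has the lower barrier, by 1.4 kcal/mol.

The change from the gas phase to the conductor-like model of toluene moves the 2-furyl member's barrier by +0.6 kcal/mol and the 4-fluorophenyl member's by +0.8 kcal/mol; the 4-fluorophenyl member's barrier less the 2-furyl member's makes a gap of +1.2 kcal/mol before the change and of +1.4 kcal/mol after, a move of 0.2 kcal/mol.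

Taking the counted pairs of the class together, 128 pairs of 92 reactions, barriers move by 0.7 kcal/mol in the median, gaps by 0.1 kcal/mol, each taken without its sign; in eight of ten pairs the gap moves by 0.3 kcal/mol at most; of the 67 pairs whose gap is called in the gas phase, the order in the conductor-like model of toluene is the same in 61, the reverse in none and too close to call in 6; the count takes in this pair too.

If a further pair of this class is in question, the gap in the conductor-like model of toluene is estimated as the gap in the gas phase, plus or minus 0.3 kcal/mol in eight cases of ten; the barriers themselves move at least twice as far: 0.7 kcal/mol in the median against 0.1 kcal/mol; these numbers leave aside how near the continuum model comes to the truth.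

For this pair the gap's move is 0.2 kcal/mol: within the 0.3 kcal/mol that covers eight cases of ten; the order of the two holds, with the 2-furyl member the lower in the gas phase as in the conductor-like model of toluene.

How often such an estimate holds was counted on some computed cases of the class; for further cases it may hold less often.

On the same geometries the more reliable ωB97M-V/def2-TZVP gives gas-phase barriers of 39.5 kcal/mol for the 2-furyl member and 40.0 kcal/mol for the 4-fluorophenyl member.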